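How high is the barrier of the step `C/[C:5](=[CH:7]/[C:8](C1CCC1)=[O:6])[O:2][SiH3:1]>>C[C:5](/[CH:7]=[C:8](/C1CCC1)[O:6][SiH3:1])=[O:2]`, and what number does it take in each kind of energy?

In the reactant, the silyl group Si1 sits on O2, and O2 stands on C5, which also carries a methyl group and a double bond to C7. C7 is joined to C8, which bears the carbonyl oxygen O6 and a cyclobutyl group. The two oxygens thus hang on the same chain of three carbons, C5, C7 and C8, with the methyl group at one end and the cyclobutyl group at the other. In the product, Si1 sits on O6. So O6-Si1 forms and O2-Si1 breaks. In the same step, C5-O2 and C8-C7 each rise to a double bond, while O6-C8 and C7-C5 each drop to a single bond. The silyl-bearing oxygen and the carbonyl oxygen trade roles.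

As drawn, from left to right, this step is a 1,5-shift of a silyl group between the two oxygens of a silyl enol ether of a 1,3-dicarbonyl compound.

How high is the saddle point between these two structures? How far does that height move from the bare electronic energy to enthalpy and to free energy? What do the treatment of low modes and the standard state do to the free energy? And where does the path end, relative to its start?

Energies are given in electronic energy at ωB97M-V/def2-TZVP//B3LYP-D3(BJ)/def2-SVP in the gas phase, unless something else is named, and a barrier is counted from the reactant at its lowest located minimum. The saddle point has a 3.2 kcal/mol barrier in electronic energy above the reactant at its lowest located minimum at ωB97M-V/def2-TZVP//B3LYP-D3(BJ)/def2-SVP in the gas phase. Adding the zero-point term, the calculation finds a 3.2 kcal/mol barrier in electronic energy with zero-point energy above the reactant at its lowest located minimum at ωB97M-V/def2-TZVP//B3LYP-D3(BJ)/def2-SVP in the gas phase. The thermal correction brings a 2.6 kcal/mol barrier in enthalpy above the reactant at its lowest located minimum at ωB97M-V/def2-TZVP//B3LYP-D3(BJ)/def2-SVP in the gas phase.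

The quantity of activation that sets the rate of a step is the reversible work of taking the reactant to the saddle point at constant temperature and pressure.

The harmonic treatment places the saddle point at a 4.6 kcal/mol barrier in free energy (harmonic, 1 atm) above the reactant at its lowest located minimum at ωB97M-V/def2-TZVP//B3LYP-D3(BJ)/def2-SVP in the gas phase. For the other standard state, that treatment yields a 4.6 kcal/mol barrier in free energy (harmonic, 1 M) above the reactant at its lowest located minimum at ωB97M-V/def2-TZVP//B3LYP-D3(BJ)/def2-SVP in the gas phase. The treatment after Grimme comes with a 3.9 kcal/mol barrier in free energy (low modes after Grimme, 1 atm) above the reactant at its lowest located minimum at ωB97M-V/def2-TZVP//B3LYP-D3(BJ)/def2-SVP in the gas phase. Its counterpart for the other standard state is a 3.9 kcal/mol barrier in free energy (low modes after Grimme, 1 M) above the reactant at its lowest located minimum at ωB97M-V/def2-TZVP//B3LYP-D3(BJ)/def2-SVP in the gas phase.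

Where does the step lead? The step has a -0.3 kcal/mol reaction energy in electronic energy between the minima at the two ends of the path at ωB97M-V/def2-TZVP//B3LYP-D3(BJ)/def2-SVP in the gas phase. The step shows a -0.3 kcal/mol reaction energy in electronic energy between the minima at the two ends of the path at B3LYP-D3(BJ)/def2-SVP in the gas phase.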